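A four-membered ring with a methoxy group on its saturated carbon is what catches the eye in `COC[C:3]1=[CH:7][C:1](=O)[C@H:9]1OC>>COC/[C:3]([CH:7]=[C:1]=O)=[CH:9]/OC`. The forecaster thought of that ring coming open.

The drawing gives the atoms their places. The ring is made of C3, C7, C1 and C9. C3 and C7 carry the ring double bond, C1 is the carbonyl carbon, and C9 bears a hydrogen and the methoxy group. The methoxymethyl group sits on C3 and stays out of every bond that changes. As drawn, C1-C9 breaks, C1-C7 rises to a double bond, C3-C9 rises to a double bond and C7-C3 drops to a single bond. On the right of the arrow, C1 is the central carbon of a ketene, joined to C7 and to the oxygen, and C9 keeps its methoxy group. The step drawn here, read from left to right, is an electrocyclic ring opening of a cyclobutenone to a vinylketene.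

The forecaster argued that opening the four-membered ring and forming a conjugated chain should make the step clearly downhill. It reasoned that the lone pair on the methoxy oxygen would feed into the opening system and steady the transition state. The forecaster concluded that the barrier should sit somewhat below that of an unsubstituted cyclobutenone. It also judged that a clearly downhill step with a donor acting early should have an early transition state. The forecaster pictured C1-C9 stretched past a normal single bond, with the ring still bent and short of opening out.

What does the calculation make of the route? The path runs in one stage.

Start with the bond that breaks. The optimised reactant has C1-C9 measuring 1.57 Å at the reactant end of the path, and the optimised transition state has C1-C9 measuring 2.11 Å at the transition state. The forecast of 2.10 Å for C1-C9 is 0.01 Å shorter than the calculated value and counts as a hit.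

Length alone leaves open how the electrons have moved, so the next question is how far each of the four bonds has come. Charges are IAO charges and bond orders are Wiberg bond orders in the IAO basis, at B3LYP-D3(BJ)/def2-SVP. Around the opening ring the calculation has a bond order of 0.41 for C1-C9 at the transition state, next to a bond order of 1.33 for C1-C7. The remaining pair stands at a bond order of 1.28 for C3-C9 and a bond order of 1.40 for C7-C3. For the breaking bond, C1-C9 has covered 58% of the way to its product bond order. The blind forecast that the transition state would be early does not hold: this is a central transition state.

The two carbons that part company can be followed as well. C1, the carbonyl carbon, carries 0.37 e on C1 at the reactant end of the path and 0.41 e on C1 at the transition state. C9, the carbon with the methoxy group, carries 0.04 e on C9 at the reactant end of the path and -0.05 e on C9 at the transition state.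

That leaves the energies, which a chemist planning around this step will want most. Energies are given in free energy (harmonic, 1 M) at ωB97M-V/def2-TZVP//B3LYP-D3(BJ)/def2-SVP in the gas phase, unless something else is named, and a barrier is counted from the minimum at the reactant end of the path. The balance of the whole step comes to a -8.7 kcal/mol reaction energy in free energy (harmonic, 1 M) between the minima at the two ends of the path at ωB97M-V/def2-TZVP//B3LYP-D3(BJ)/def2-SVP in the gas phase.

How much does a surrounding medium change the height of the pass? Going from the gas phase to the SMD (solvation model based on density) continuum model of acetonitrile at B3LYP-D3(BJ)/def2-SVP, in electronic energy, moves the barrier, counted from the reactant at its lowest located minimum, by 0.6 kcal/mol, which counts as about the same. Going from the gas phase to the SMD (solvation model based on density) continuum model of toluene at B3LYP-D3(BJ)/def2-SVP, in electronic energy, moves the barrier, counted from the reactant at its lowest located minimum, by 0.8 kcal/mol, which counts as about the same.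

Last comes the climb itself, taken across several functionals on the same structures. With the saddle point and the minima on both sides kept as optimised at B3LYP-D3(BJ)/def2-SVP, the barrier in free energy (harmonic, 1 M) above the minimum at the reactant end of the path in the gas phase comes to 29.7 kcal/mol at B3LYP-D3(BJ)/def2-SVP, 32.4 kcal/mol at PBE0-D3(BJ)/def2-SVP, 31.7 kcal/mol at PBE0-D3(BJ)/def2-TZVP, 33.8 kcal/mol at ωB97X-D/def2-TZVP and 32.7 kcal/mol at ωB97M-V/def2-TZVP. The blind forecast of 26.0 kcal/mol for the barrier in free energy (harmonic, 1 M) above the minimum at the reactant end of the path at ωB97M-V/def2-TZVP//B3LYP-D3(BJ)/def2-SVP in the gas phase lies 6.7 kcal/mol under the calculated value.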